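`C[n:2]1[n:9][n:8][c:4](-c2ccoc2)[n:3]1`

A methyl group sits on N2 and a furan ring sits on C4 in the reaction as drawn: `C[n:2]1[n:9][n:8][c:4](-c2ccoc2)[n:3]1>>C[N-:2][N+:3]#[C:4]c1ccoc1.[N:9]#[N:8]`. The step drawn here, read from left to right, is a loss of dinitrogen from a 2-substituted tetrazole to a nitrile imine.

The reactant, `C[n:2]1[n:9][n:8][c:4](-c2ccoc2)[n:3]1`, is one neutral molecule with a five-membered ring of four nitrogens and one carbon. Its ring atoms run in the sequence N2, N9, N8, C4, N3, and N3 closes back onto N2. The furan ring is joined to C4 through a furan carbon that has no bond to the furan oxygen.

The product side holds two molecules. One of them is dinitrogen, `[N:9]#[N:8]`, made up of N8 and N9, and the bond N9-N8 is drawn there as a triple bond. The other is the nitrile imine, `C[N-:2][N+:3]#[C:4]c1ccoc1`, an open chain of N2, N3 and C4 with the methyl group at one end and the furan ring at the other. Two ring bonds break, C4-N8 and N2-N9, and the five-membered ring is gone from the product side. Neither product holds a bond between two atoms that are unbonded in the reactant. In the open chain, C4-N3 is drawn as a triple bond. N2 carries a formal negative charge and N3 a formal positive charge, and these two charges cancel across the chain.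

Geometries, harmonic frequencies and energies are all computed at B3LYP-D3(BJ)/def2-SVP in the gas phase; in this class one molecule becomes two; each reaction energy is the difference between the separate, relaxed molecules of the two sides: what the product side has, less what the reactant side has. In electronic energy the reaction energy is 26.9 kcal/mol, with zero-point energy 21.7 kcal/mol: this step's correction comes to -5.2 kcal/mol. The correction is a change in zero-point energy, the energy that every vibration keeps even at absolute zero: where one molecule splits, some of its vibrations turn into translation and rotation of the two parts, which takes from the product side's zero-point energy. Taking every class together, over 8,144 computed steps in which one molecule becomes two, none larger than 24 non-hydrogen atoms, -3.8 kcal/mol is the median correction, and from -5.0 kcal/mol to -2.4 kcal/mol lie four in five; for a step whose class is not counted, that gives: electronic reaction energy less 3.8 kcal/mol, margin 1.4 kcal/mol. In this one class 274 steps are counted: median correction -5.2 kcal/mol, four fifths of them between -5.4 kcal/mol and -4.8 kcal/mol; this step lies inside that range. The finer rule puts the reaction energy with zero-point energy of a further step of the class at its electronic reaction energy less 5.2 kcal/mol, margin 0.4 kcal/mol (how far that range reaches from its median); neither margin says how accurate a reaction energy is at this level: each measures the spread of the correction. Here the rule by the count of molecules yields 23.1 kcal/mol and the calculation 21.7 kcal/mol: a gap of 1.4 kcal/mol, inside that rule's margin of 1.4 kcal/mol. The class's rule on this step: 26.9 kcal/mol less 5.2 kcal/mol gives 21.7 kcal/mol, which is the computed value to the tenth; here the class's rule comes nearer.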